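Drawn out, the 4-methoxyphenyl member is `[CH2:3]=[NH+:2][CH2-:7].COc1ccc([C:6]#[CH:4])cc1>>COc1ccc([C:6]2=[CH:4][CH2:3][NH:2][CH2:7]2)cc1` and the trimethylsilyl member is `[CH2:3]=[NH+:2][CH2-:7].C[Si](C)(C)[C:6]#[CH:4]>>C[Si](C)(C)[C:6]1=[CH:4][CH2:3][NH:2][CH2:7]1`. Both share the three-atom partner `[CH2:3]=[NH+:2][CH2-:7]`: C3 is double-bonded to N2, which carries a formal plus charge, and C7 carries a formal minus charge. On the triple bond, C4 bears a hydrogen and C6 bears the group that varies, 4-methoxyphenyl or trimethylsilyl. The one change sits directly on a reacting atom. C7-C6 forms at the substituted carbon, C3-C4 forms at its neighbour, and C3-N2 drops to a single bond. C4-C6 is triple as drawn and double in the product, and the new ring has five members, with N2 in it.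

Open questions for later me: what does swapping the group on C6 do to the barrier? At the saddle point, how long is the bond reaching the changed carbon? What about the bond one atom away? Where does charge sit on the two former alkyne carbons?

Conventions first: energies are given in electronic energy at ωB97M-V/def2-TZVP//B3LYP-D3(BJ)/def2-SVP in the gas phase and a barrier is counted from the separated molecules, unless something else is named. Now the swap itself: from the 4-methoxyphenyl member to the trimethylsilyl member the barrier in electronic energy above the separated molecules at ωB97M-V/def2-TZVP//B3LYP-D3(BJ)/def2-SVP in the gas phase goes down by 3.2 kcal/mol, from 2.2 kcal/mol to -1.0 kcal/mol.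

On to the saddle points, with one note on terms: the bond orders are of Wiberg's kind, in the IAO basis and the charges are IAO charges, at B3LYP-D3(BJ)/def2-SVP. As for position on the path, the transition state is early in both members. Start at the changed carbon, with C7-C6: C7-C6 at the transition state of the 4-methoxyphenyl member, 2.60 Å, is shorter than that bond at the transition state of the trimethylsilyl member, 2.65 Å. Away from the group, the two members are about the same in the C3-C4 distance, the charge on C3 and the charge on C7, all at the transition state. Inside each member, the two forming bonds stand like so: C7-C6 at the transition state of the 4-methoxyphenyl member, 2.60 Å, is longer than C3-C4, 2.43 Å, and C3-C4 at the transition state of the trimethylsilyl member, 2.44 Å, is shorter than C7-C6, 2.65 Å.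

Charge on the carbon that holds the group: the charge on C6 at the transition state of the trimethylsilyl member, -0.37 e, is more negative than that at the transition state of the 4-methoxyphenyl member, -0.07 e. Its neighbour C4 is the other carbon to check: the charge on C4 at the transition state of the 4-methoxyphenyl member, -0.24 e, is more negative than that at the transition state of the trimethylsilyl member, -0.21 e.

Where does the step end? The reaction energy in electronic energy between the separate, relaxed molecules of the two sides at ωB97M-V/def2-TZVP//B3LYP-D3(BJ)/def2-SVP in the gas phase for the trimethylsilyl member, -80.0 kcal/mol, is higher than that for the 4-methoxyphenyl member, -87.0 kcal/mol.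

Same pair once more, barriers again: the barrier in electronic energy above the separated molecules at B3LYP-D3(BJ)/def2-SVP in the gas phase for the 4-methoxyphenyl member, -0.1 kcal/mol, is higher than that for the trimethylsilyl member, -3.3 kcal/mol.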